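I start from the drawing: `C[c:11]1[n:9][n:3][cH:5][n:10][n:1]1.O=[N+]([O-])/[CH:2]=[CH:6]/C1CC1>>C[C@@:11]12[N:9]=[N:3][C@@H:5]([N:10]=[N:1]1)[C@H:6](C1CC1)[C@H:2]2[N+](=O)[O-]`. C11 carries a methyl group and C5 carries a hydrogen. Both sit in a six-membered ring with four nitrogens: N1, N3, N9 and N10. Two nitrogens separate C11 from C5 on either side of that ring. On the alkene, C2 carries the nitro group and C6 carries the cyclopropyl group. Each of these two carbons also has one hydrogen.

The step drawn here, read from left to right, is a Diels-Alder reaction of an azine with an alkene.

Now I read the product against the reactants. C11-C2 forms. C5-C6 forms. That makes two new bonds, and the two ring carbons are now linked through C2 and C6. C2-C6 drops to a single bond. N1-N10 rises to a double bond, and N9-N3 rises to a double bond. C11-N1, C11-N9, N3-C5 and N10-C5 each drop to a single bond.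

That settles the structures. My questions are about energy. How high is the barrier? What is the reaction energy? How far do these numbers differ from level to level?

I fix the geometries next. The saddle point and the minima on both sides were optimised at B3LYP-D3(BJ)/def2-SVP, in the gas phase. Every other level I use is a single point on those geometries.

Energies are given in electronic energy at B3LYP-D3(BJ)/def2-SVP in the gas phase, unless something else is named, and a barrier is counted from the separated molecules.

I begin with the level of the geometries. The calculation gives a barrier of 13.3 kcal/mol at B3LYP-D3(BJ)/def2-SVP in the gas phase, in electronic energy, above the separated molecules. For the whole step I note a -17.1 kcal/mol reaction energy at B3LYP-D3(BJ)/def2-SVP in the gas phase, in electronic energy, between the separate, relaxed molecules of the two sides.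

Next I change the basis set alone. This single point yields a barrier of 18.6 kcal/mol at B3LYP-D3(BJ)/def2-TZVP//B3LYP-D3(BJ)/def2-SVP in the gas phase, in electronic energy, above the separated molecules. Set against B3LYP-D3(BJ)/def2-SVP, B3LYP-D3(BJ)/def2-TZVP//B3LYP-D3(BJ)/def2-SVP raises the barrier, counted from the separated molecules, by 5.3 kcal/mol, both in electronic energy in the gas phase. The whole step comes out as a -10.5 kcal/mol reaction energy at B3LYP-D3(BJ)/def2-TZVP//B3LYP-D3(BJ)/def2-SVP in the gas phase, in electronic energy, between the separate, relaxed molecules of the two sides.

Now I keep that basis set and change the functional. Here the step has a barrier of 17.8 kcal/mol at M06-2X/def2-TZVP//B3LYP-D3(BJ)/def2-SVP in the gas phase, in electronic energy, above the separated molecules. Set against B3LYP-D3(BJ)/def2-SVP, M06-2X/def2-TZVP//B3LYP-D3(BJ)/def2-SVP raises the barrier, counted from the separated molecules, by 4.5 kcal/mol, both in electronic energy in the gas phase. For the two sides I write down a -17.3 kcal/mol reaction energy at M06-2X/def2-TZVP//B3LYP-D3(BJ)/def2-SVP in the gas phase, in electronic energy, between the separate, relaxed molecules of the two sides.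

One level remains. The single point there brings a barrier of 24.9 kcal/mol at B3LYP/6-31G(d)//B3LYP-D3(BJ)/def2-SVP in the gas phase, in electronic energy, above the separated molecules. For the two sides I write down a -6.0 kcal/mol reaction energy at B3LYP/6-31G(d)//B3LYP-D3(BJ)/def2-SVP in the gas phase, in electronic energy, between the separate, relaxed molecules of the two sides. Set against B3LYP-D3(BJ)/def2-SVP, B3LYP/6-31G(d)//B3LYP-D3(BJ)/def2-SVP raises the barrier, counted from the separated molecules, by 11.6 kcal/mol, both in electronic energy in the gas phase.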